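A first look at `C(c1ccccc1)/[N+]([O-:9])=C/c1cc(c(c(C(C)(C)C)c1)[O-])C(C)(C)C.[CH3:6][Br:5]>>c1cc(C/[N+]([O:9][CH3:6])=C/c2cc(C(C)(C)C)c(c(c2)C(C)(C)C)[O-])ccc1.[Br-:5]` goes to the methyl carbon of the bromomethane. The forecaster pictured O9 attacking C6 and expelling bromide. The step is a halide displacement at carbon by an anion.

How hard should that attack be? The forecaster reasoned that the methyl group would be open to attack. It argued that the phenolate oxygen would push electron density through the ring and onto O9. That should make O9 a stronger nucleophile than the oxygen of a neutral molecule of this kind. The forecaster thought the charge would be widely spread, so O9 should be a softer and weaker donor than a localized anion. It concluded that the barrier would stand above those of localized anions. It reasoned that the cost of bringing the partners together would lie outside that barrier. The forecaster guessed one definite value for it.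

What should the two changing bonds look like at the saddle point? The forecaster expected C6-Br5 to be stretched by the usual amount for a methyl-bromine bond in such transition states. It reasoned that O9-C6 should be fairly short, since a delocalized nucleophile would need to come close. The forecaster guessed a definite length for each bond.

The source of both geometries and energies is OrbMol v2 (a neural network potential). Counting starts at the complex of both partners, in gas-phase free energy (298 K and 1 atm, low modes after Grimme), save where noted.

How high does the barrier lie? The computed step has a barrier of 17.9 kcal/mol. The blind forecast of 14.0 kcal/mol for the barrier lay 3.9 kcal/mol too low. The barrier is that of a single starting conformer.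

How far have the two bonds changed? The charges and the Wiberg bond orders are from GFN2-xTB. The two changing bonds carry a bond order of 0.35 for O9-C6 at the saddle point and a bond order of 0.55 for C6-Br5.

Which partner gives up charge? The substrate has given up charge at the saddle point, and the bromomethane has taken up charge at the saddle point.

What of the forming bond's length? In the product O9 and C6 are joined, with O9-C6 measuring 1.43 Å at the path's end. Beside it the calculation places an O9-C6 distance of 2.01 Å at the saddle point. The guess of 2.02 Å for O9-C6 ended up 0.01 Å too long.

The breaking bond remains. The reactant bromomethane has C6-Br5 of length 1.95 Å at the path's reactant end. Beside it stands a C6-Br5 distance of 2.38 Å at the transition state. The forecast of 2.35 Å for C6-Br5 ended up 0.03 Å too short. The potential approximates ωB97M-V with def2-TZVPD.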